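In `COC(C[C:9]#[CH:6])OC.C[BH:4]C>>COC(C/[CH:9]=[CH:6]/[B:4](C)C)OC` the bonds to be made are C6-B4, from boron to the end carbon of the alkyne, and C9-H4, from the inner alkyne carbon to the hydrogen on boron, and the bond to be broken is B4-H4. The alkyne is terminal: its end carbon, C6, bears one hydrogen, and its inner carbon, C9, is joined to a methylene group. The methylene group is joined to a carbon bearing two methoxy groups and one hydrogen, the central carbon of a dimethyl acetal, two bonds away from C9. The other reactant is dimethylborane, drawn as a free monomer: B4 bears two methyl groups and H4, and these three bonds are all it has. Of the two alkyne carbons, only C9 carries a carbon substituent. In the product, C6 bears the dimethylboryl group and one hydrogen, C9 bears the former H4 and the methylene group, and the C6-C9 triple bond drops to a double bond, with boron and the methylene group on opposite sides of it. Of this reaction's class 32 reactions are computed by us and summarised on a card (the numbers of one class's reactions, counted together); each is, as drawn, a hydroboration of an alkyne by a free monomeric borane, boron and hydrogen adding to one side over four centres; without exception they pair a terminal alkyne with dimethylborane, or methoxyethyne with catecholborane; for each the path counted is the one that forms the new stereogenic double bond in the (E) form. All energies here are electronic, at ωB97M-V/def2-TZVP//B3LYP-D3(BJ)/def2-SVP in the gas phase, and a barrier is measured from the separated molecules. 1.6 kcal/mol is the card's median barrier, and 0.0 kcal/mol to 3.4 kcal/mol holds eight of ten of its barriers. How far the median of the others carries as an estimate, the members show: left out in turn and given it, they are missed by 1.6 kcal/mol on the mean; for 84% of them it lies within two kcal/mol. Made without this reaction, the estimate is 1.6 kcal/mol. This reaction's calculated barrier is 1.2 kcal/mol. That lies inside the span of the card's middle eight tenths. At 0.4 kcal/mol too high, the estimate's miss is smaller than the card's mean error of 1.6 kcal/mol. At the saddle point, C6-B4 measures 1.74 Å to 1.82 Å in eight of ten of the card's reactions, 1.77 Å by the card's estimate and 1.76 Å in the calculation; C9-H4 measures 1.85 Å to 1.97 Å in eight of ten of the card's reactions, 1.87 Å by the card's estimate and 1.85 Å in the calculation; B4-H4 measures 1.23 Å to 1.25 Å in eight of ten of the card's reactions, 1.25 Å by the card's estimate and 1.25 Å in the calculation.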